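Question: for the addition of `CC(=O)[C:5]#[N+:8][O-:4]` to `[CH2:1]=[CH:6]OC`, how high is the barrier at each of the levels applied to the same set of geometries, and by how much does each differ from the level of the geometry?

At the saddle point the reacting atoms form a ring of five: C1, C6, O4, N8 and C5. This ring can be read off the labelled reaction, `CC(=O)[C:5]#[N+:8][O-:4].CO[CH:6]=[CH2:1]>>CO[C@H:6]1[O:4][N:8]=[C:5](C(C)=O)[CH2:1]1`. In `CC(=O)[C:5]#[N+:8][O-:4]` the carbon C5 carries the acetyl group and is drawn with a triple bond to N8, which bears a formal positive charge. N8 is in turn bonded to O4, which bears the formal negative charge. In `CO[CH:6]=[CH2:1]` the methylene carbon C1 is drawn with a double bond to C6, and C6 carries the methoxy group.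

Two bonds form. C5-C1 forms between the acetyl-bearing carbon and the methylene end. O4-C6 forms between the oxygen end and the methoxy-bearing carbon. Within the two partners, C5-N8 drops to a double bond and C1-C6 drops to a single bond. The product `CO[C@@H]1CC(C(C)=O)=NO1` holds both new bonds, with the methoxy group on the carbon next to the ring oxygen and the acetyl group on the carbon doubly bonded to nitrogen.

The saddle point and the minima on both sides were optimised at B3LYP-D3(BJ)/def2-SVP in the gas phase. Every other level named below is a single point on those structures.

What remains open is a matter of numbers. How high is the barrier at the geometry's own level? What does each of the other three levels give for this saddle point? Which way, and by how much, does each differ from the geometry's own level?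

One convention comes before any energy: energies are given in electronic energy at B3LYP-D3(BJ)/def2-SVP in the gas phase, unless something else is named, and a barrier is counted from the separated molecules.

Taking the levels in turn, on the geometries optimised at B3LYP-D3(BJ)/def2-SVP, the saddle point's and those of the minima on both sides, the barrier in electronic energy above the separated molecules in the gas phase comes to 3.5 kcal/mol at B3LYP-D3(BJ)/def2-SVP, 5.3 kcal/mol at B3LYP-D3(BJ)/def2-TZVP, 8.0 kcal/mol at M06-2X/6-311+G(d,p) and 7.6 kcal/mol at ωB97X-D/def2-SVP.

The reaction energies stand apart from the barriers. The geometry's own level yields a reaction energy in electronic energy between the separate, relaxed molecules of the two sides at B3LYP-D3(BJ)/def2-SVP in the gas phase that comes to -50.4 kcal/mol. With the other basis set under the same name, the calculation finds a reaction energy in electronic energy between the separate, relaxed molecules of the two sides at B3LYP-D3(BJ)/def2-TZVP//B3LYP-D3(BJ)/def2-SVP in the gas phase that comes to -46.5 kcal/mol. The third level in the series has a reaction energy in electronic energy between the separate, relaxed molecules of the two sides at M06-2X/6-311+G(d,p)//B3LYP-D3(BJ)/def2-SVP in the gas phase that comes to -57.3 kcal/mol. The fourth has a reaction energy in electronic energy between the separate, relaxed molecules of the two sides at ωB97X-D/def2-SVP//B3LYP-D3(BJ)/def2-SVP in the gas phase that comes to -56.8 kcal/mol.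

Now the differences in the barrier against the geometry's own level, in the same order. In electronic energy in the gas phase, the change from B3LYP-D3(BJ)/def2-SVP to B3LYP-D3(BJ)/def2-TZVP//B3LYP-D3(BJ)/def2-SVP raises the barrier, counted from the separated molecules, by 1.8 kcal/mol. In electronic energy in the gas phase, the change from B3LYP-D3(BJ)/def2-SVP to M06-2X/6-311+G(d,p)//B3LYP-D3(BJ)/def2-SVP raises the barrier, counted from the separated molecules, by 4.5 kcal/mol. In electronic energy in the gas phase, the change from B3LYP-D3(BJ)/def2-SVP to ωB97X-D/def2-SVP//B3LYP-D3(BJ)/def2-SVP raises the barrier, counted from the separated molecules, by 4.1 kcal/mol.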